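`FC(F)(F)[CH:4]=[CH2:1].C1CC1[C:9](=[O:6])[O:10][OH:5]`

Start with the drawn structures. In the alkene, C4 bears a trifluoromethyl group and C1 is a bare methylene end of the double bond. In the other molecule, O5 is the outer oxygen of the peroxy chain. It carries H5 and is bonded to O10, which joins the acyl carbon C9. That carbon also bears the carbonyl oxygen O6 and a cyclopropyl group.

The step as drawn is `FC(F)(F)[CH:4]=[CH2:1].C1CC1[C:9](=[O:6])[O:10][OH:5]>>FC(F)(F)[C@@H:4]1[CH2:1][O:5]1.C1CC1[C:9]([OH:6])=[O:10]`. The step drawn here, read from left to right, is an epoxidation of an alkene by a peracid (the Prilezhaev reaction).

Comparing the two sides, C1-O5, C4-O5 and H5-O6 form, while O5-H5 and O5-O10 break. O10-C9 rises to a double bond, C9-O6 drops to a single bond, and C1-C4 drops to a single bond.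

The forecaster reasoned that the trifluoromethyl group on C4 would deplete the pi density of the alkene. It concluded that this poor nucleophile should face a raised barrier. The forecaster pictured O5-O10 as already stretched at the transition state, with H5 still largely on O5. It expected the cleavage of O5-O10 to lead and the formation of H5-O6 to trail. It reasoned that the new carbon-oxygen bonds should be fairly well developed at the transition state, and it concluded that the transition state would be central. The forecaster pictured oxygen transfer followed by proton relocation on the descent, and it concluded that the path would run in two stages.

Two conventions apply from here on. Unless something else is named, barriers are counted from the complex of the two partners and given in electronic energy, in the gas phase, at B3LYP-D3(BJ)/def2-SVP. The bond orders are of Wiberg's kind, in the IAO basis.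

The atoms to look at are those around O5. For these atoms, the point at 23% of the stretch of the path in which the bonds change has an electronic energy at B3LYP-D3(BJ)/def2-SVP in the gas phase of 18.1 kcal/mol above the complex of the two partners, with 2.38 Å for C1-O5 (bond order 0.11), 2.13 Å for C4-O5 (0.14), 1.61 Å for H5-O6 (0.14), 1.01 Å for O5-H5 (0.71), 1.60 Å for O5-O10 (0.82).

Where does the transition state lie? The transition state comes at 50% of the stretch of the path in which the bonds change. The blind forecast that the transition state would be central does not hold: at the transition state the several forming and breaking bonds stand, on average, at 34% of their change in bond order; under 40% counts as early and over 60% as late, so it is early; the per cent of the stretch measures something else, the place on the way.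

How high is the climb to it? The calculation gives a barrier of 35.1 kcal/mol in electronic energy above the complex of the two partners at ωB97M-V/def2-TZVP//B3LYP-D3(BJ)/def2-SVP in the gas phase. On the path itself, the climb comes to a barrier of 25.6 kcal/mol in electronic energy above the complex of the two partners at B3LYP-D3(BJ)/def2-SVP in the gas phase. The blind forecast of 20.0 kcal/mol for the barrier in electronic energy above the complex of the two partners at B3LYP-D3(BJ)/def2-SVP in the gas phase came out 5.6 kcal/mol too low.

Do the bonds change together or one after the other? The blind forecast that O5-O10 would change before H5-O6 along the path holds: along the path H5-O6 lags behind O5-O10. At the oxygen-oxygen bond, O5-O10 reaches half of its change at 51% of the stretch of the path in which the bonds change, and at the hydrogen's new bond, H5-O6 reaches half of its change at 75% of that stretch. On the carbon side, C4-O5 reaches half of its change at 53% of that stretch, and C1-O5 reaches half of its change at 65% of that stretch. For the hydrogen H5, along the path H5-O6 and O5-H5 change together. On the shape of the path, the blind forecast that the path would run in two stages does not hold: the path has a single stage.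

Where do O5 and H5 stand past the transition state? The point at 75% of the stretch of the path in which the bonds change has an electronic energy at B3LYP-D3(BJ)/def2-SVP in the gas phase of 16.1 kcal/mol above the complex of the two partners, with 1.96 Å for C1-O5 (bond order 0.58), 1.63 Å for C4-O5 (0.74), 1.31 Å for H5-O6 (0.39), 1.20 Å for O5-H5 (0.46), 2.06 Å for O5-O10 (0.21).

From the point at 75% of that stretch the energy has 69.5 kcal/mol yet to fall to the minimum at the product end of the path. The whole step carries a -53.4 kcal/mol reaction energy in electronic energy between the minima at the two ends of the path at B3LYP-D3(BJ)/def2-SVP in the gas phase.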